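`C(Oc1ccc(cc1)/C=[N:10]/[n:3]1c(=S)[nH][n:1][c:5]1-[c:4]1[cH:7]ccc[c:6]1-[c:9]1cccc[cH:2]1)c1ccccc1`

From the benzyl ether at one end, a benzene ring bearing that ether at its para position leads to an imine carbon, whose partner N10 is bonded to N3 of a five-membered ring. That ring holds three nitrogens and a carbon double-bonded to sulfur, and its C5 is bonded to C4 of a benzene ring carrying a phenyl group at C6. The moving part is the bond C4-C5. No bond forms or breaks: this is a rotation around the bond linking two aromatic rings, by way of the flat form. Of the four atoms beside the axis, C7 bears a hydrogen, C6 bears an aryl ring, N1 is bare and N3 bears a nitrogen substituent. A neural network potential named OrbMol v2 supplied the structures and energies.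

The forecaster took N1 as the gentler partner for C6 and its phenyl ring, for that nitrogen bore no hydrogen and the phenyl ring could turn upright about its own bond, perhaps even letting the hydrogen on C2 gain a weak attraction to the lone pair. On the other side, H7 pressed against N10, and although the imine arm could splay outward, the arm was held rigidly and the contact remained real. Conjugation regained between the rings in the flat form was thought to offset a little of the strain. The barrier was therefore judged moderate, above that of an unhindered pair of rings and well below that of a locked, doubly hindered system. At the start, substituents flanking the bond on both rings pointed to a strong twist, yet the five-membered geometry and the modest size of N1 were taken to stop it short of a right angle.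

The calculation follows the rotation from one minimum to the other. Going through the plane brings C6 past N1 and C7 past N3. The angle between the two ring planes is about 70° in the starting form, 3° at the top of the barrier and about 75° in the final form. The guess of 63° for the twist at the start was about 7° too narrow. The torsion angle C6-C4-C5-N3 measures 175° at the top of the barrier. C4-C5 stays at 1.48 Å throughout, and the angle C6-C4-C5 passes from 120° through 121° at the top of the barrier to 120°. Where C6 passes N1, the nearest approach is C9···N1 at 2.74 Å, and C6-C9 turns as well on the way. At the top of the barrier, where C7 meets N3, H7···N10 is down to 2.13 Å.

Gas-phase electronic energy is meant, counted from the first minimum, save where noted. The path gives a 6.2 kcal/mol barrier in electronic energy and 7.3 kcal/mol as the free energy of activation at 298 K (low modes treated after Grimme). The path was followed from one starting conformer. The guess of 9.0 kcal/mol for the barrier in electronic energy was 2.8 kcal/mol too high. The potential imitates ωB97M-V in def2-TZVPD. End minus start comes to 0.4 kcal/mol in electronic energy, and the two count as level. In free energy at 298 K, the end minus the start is -0.1 kcal/mol. A second flat form, C6 beside N3, was left out.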